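Let us begin at the whiteboard with the drawing itself: `C[N+:5](=[CH2:4])[CH2-:2].CCC[C:3](C)=[CH2:9]>>CCC[C@:3]1(C)[CH2:2][N:5](C)[CH2:4][CH2:9]1`. On the left stands a central nitrogen, N5, carrying a methyl group and two methylene ends, C4 and C2. N5 bears a formal positive charge and C2 a formal negative one. In the alkene, C9 is a bare methylene end, and C3 carries a methyl group and a propyl group. C4-C9 forms and C2-C3 forms, so a ring of five atoms closes, and C3 ends up with four carbon neighbours. C4-N5, drawn double, drops to a single bond, and C9-C3 drops to a single bond as well.

The step drawn here, read from left to right, is a 1,3-dipolar cycloaddition of an azomethine ylide to an alkene.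

What we want to ask is plain. How high is the barrier of this step? Which kind of energy do we mean when we say "the barrier", and from which zero do we count it? Where does the step lead?

We agree on one convention at the board: unless something else is named, barriers are counted from the separated molecules and given in electronic energy, in the gas phase, at ωB97M-V/def2-TZVP//B3LYP-D3(BJ)/def2-SVP. For our saddle point the calculation gives a 2.3 kcal/mol barrier at ωB97M-V/def2-TZVP//B3LYP-D3(BJ)/def2-SVP in the gas phase, in electronic energy, above the separated molecules.

Now we walk along the kinds of energy, one line at a time. The next line on the board is a 4.1 kcal/mol barrier at ωB97M-V/def2-TZVP//B3LYP-D3(BJ)/def2-SVP in the gas phase, in electronic energy with zero-point energy, above the separated molecules. Beneath it we write a 3.4 kcal/mol barrier at ωB97M-V/def2-TZVP//B3LYP-D3(BJ)/def2-SVP in the gas phase, in enthalpy, above the separated molecules.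

Then we come to the free energy. Counted up to a saddle point, it is the difference between that saddle point and the starting state at a given temperature and standard state, and it is the quantity that enters the rate constant. Here the calculation has a 16.9 kcal/mol barrier at ωB97M-V/def2-TZVP//B3LYP-D3(BJ)/def2-SVP in the gas phase, in free energy (harmonic, 1 atm), above the separated molecules. The low modes are the next item, and for them we note a 17.2 kcal/mol barrier at ωB97M-V/def2-TZVP//B3LYP-D3(BJ)/def2-SVP in the gas phase, in free energy (low modes after Grimme, 1 atm), above the separated molecules. The standard state is the last item on this list, and it brings a 15.0 kcal/mol barrier at ωB97M-V/def2-TZVP//B3LYP-D3(BJ)/def2-SVP in the gas phase, in free energy (harmonic, 1 M), above the separated molecules. Its companion with the low modes treated is a 15.3 kcal/mol barrier at ωB97M-V/def2-TZVP//B3LYP-D3(BJ)/def2-SVP in the gas phase, in free energy (low modes after Grimme, 1 M), above the separated molecules.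

From where do we count? Until now our zero has been the two molecules apart, yet the reactant end of the path is a minimum of its own, the complex of the two partners. Seen from there, the same saddle point carries a 6.7 kcal/mol barrier at ωB97M-V/def2-TZVP//B3LYP-D3(BJ)/def2-SVP in the gas phase, in electronic energy, above the complex of the two partners. Beside it we put an 11.1 kcal/mol barrier at ωB97M-V/def2-TZVP//B3LYP-D3(BJ)/def2-SVP in the gas phase, in free energy (harmonic, 1 M), above the complex of the two partners. How far apart do the two zeros lie? Counted from the complex of the two partners the barrier in electronic energy at B3LYP-D3(BJ)/def2-SVP in the gas phase is 5.4 kcal/mol higher than counted from the separated molecules. One caution: in a basis of this size each partner borrows the other's basis functions once the two are close, which lowers the complex and the transition state by a few kcal/mol against the separated molecules (basis-set superposition).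

Where does the step lead? The path has a reaction energy of -57.3 kcal/mol at B3LYP-D3(BJ)/def2-SVP in the gas phase, in electronic energy, between the minima at the two ends of the path. The step shows a reaction energy of -63.7 kcal/mol at ωB97M-V/def2-TZVP//B3LYP-D3(BJ)/def2-SVP in the gas phase, in electronic energy, between the minima at the two ends of the path.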